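Notes to self on `C[C@@H](N)[N@+:9]1([CH2:2]O)N[N-:3]1>>CC(N)[n:9]1[nH][n:3]1[CH2:2]O`. What sits where, read off the drawing: the ring has three members, all nitrogen. N9 carries a formal positive charge and four bonds: two to ring nitrogens, one to the carbon of the aminoethyl group, one to C2. C2 is the methylene carbon of a hydroxymethyl group, with the hydroxyl oxygen directly on it. N3 is the ring nitrogen with the formal negative charge, and it is bonded to N9. The third ring nitrogen carries a hydrogen on both sides of the arrow. In the product `CC(N)[n:9]1[nH][n:3]1[CH2:2]O` no formal charges are drawn, and the hydroxymethyl group sits on N3.

Bookkeeping of bonds: C2-N3 forms and C2-N9 breaks. C2, N9 and N3 are the reacting atoms, so the transition state has a three-membered arrangement of its own, with C2 over the edge between the two nitrogens.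

What would one expect without numbers? The forecaster reasoned that C2 gives up its bonding pair to the positive nitrogen and so acts as an electrophile toward the anionic N3. It thought that the hydroxyl oxygen on C2 would feed electron density into the emptying orbital on carbon, which should make loosening the old bond cheaper. The forecaster argued that cancelling the two charges should make the step energy-releasing, and that the saddle point should therefore look like the reactant. On that reasoning the old bond should be stretched only somewhat, the new contact should still be long, and the loss of the old bond should be further along than the gain of the new one. For the barrier the forecaster expected a moderate value, and it reasoned that the oxygen donor and the charge already stored in the reactant would help.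

Now the geometry of the saddle point. The calculation gives C2-N3 at 2.22 Å and C2-N9 at 1.91 Å at the transition state. For the forming contact, the forecast of 2.05 Å for C2-N3 came out 0.17 Å too short. For the breaking bond, the forecast of 1.95 Å for C2-N9 came out 0.04 Å too long, which counts as a hit.

How far has each bond come? A convention is needed for that: charges are IAO charges and bond orders are Wiberg bond orders in the IAO basis, at B3LYP-D3(BJ)/def2-SVP on the data set's geometries. The calculation gives a C2-N3 bond order of 0.25 at the transition state and a C2-N9 bond order of 0.42. In shares of the change: C2-N3 has made 22% of its change in bond order, and C2-N9 has made 54% of its change in bond order. On which bond is further along: the blind forecast that C2-N9 would be further along than C2-N3 at the transition state holds: at the transition state, C2-N3 is less advanced than C2-N9. As for where the saddle point stands between the two sides, on average the two forming and breaking bonds stand at 38% of their change in bond order at the transition state, and this is an early transition state.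

Where does the charge sit at that point? The calculation gives C2 with a charge of 0.07 e at the transition state, with N9 with a charge of -0.10 e and N3 with a charge of -0.41 e.

Energies next, with the convention up front: unless something else is named, an energy here is an electronic energy at B3LYP-D3/TZVP in the gas phase, and a barrier is counted from the reactant as the data set optimised it on its own. The energies are the RGD1 data set's own, at B3LYP-D3/TZVP; the set assigned the saddle point to this reaction with a trained classifier and reports no path followed from it at a DFT level; bond orders and charges are ours, at B3LYP-D3(BJ)/def2-SVP on the data set's geometries. For the forward climb the calculation gives a barrier of 42.4 kcal/mol in electronic energy at B3LYP-D3/TZVP in the gas phase (above the reactant as the data set optimised it on its own). On the height of the barrier: the blind forecast of 26.0 kcal/mol for the barrier in electronic energy at B3LYP-D3/TZVP in the gas phase (above the reactant as the data set optimised it on its own) came out 16.4 kcal/mol too low. For the two sides compared, the calculation gives a reaction energy of -13.4 kcal/mol in electronic energy at B3LYP-D3/TZVP in the gas phase (between the molecules of the two sides, each as the data set optimised it on its own). For the way back, the calculation gives a reverse barrier of 55.8 kcal/mol in electronic energy at B3LYP-D3/TZVP in the gas phase (above the product as the data set optimised it on its own).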